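`C[C:4](C)=[CH:3]O[C:2](=O)[NH2:9]`

Student: How high is the barrier of this rearrangement, and how does the number depend on the level at which it is evaluated?

Tutor: Begin with the ring of four atoms in which the bonds change at the saddle point: C2, C3, C4 and N9. In the reactant `C[C:4](C)=[CH:3]O[C:2](=O)[NH2:9]`, the amino nitrogen N9 sits on the carbonyl carbon C2, and C2 is linked through an oxygen to C3, which is doubly bonded to C4, the carbon with the two methyl groups. In the product `C[C:4](C)([CH:3]1O[C:2]1=O)[NH2:9]`, the nitrogen stands on C4, and C2 is bonded directly to C3. Read the changes off the two drawings. C2-N9 breaks. C4-N9 forms. C2-C3 forms, and with the oxygen that already joins these two carbons this closes a three-membered ring in the product. C4-C3 drops to a single bond. So the amino group moves from the carbonyl carbon to the far end of the alkene, while the carbonyl carbon attaches itself to the near end.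

Before any energy we need a convention: what follows is electronic energy at B3LYP-D3(BJ)/def2-SVP in the gas phase wherever nothing else is named, with each barrier counted from the minimum at the reactant end of the path. The geometries of the saddle point and of the minima on both sides were optimised there, and every other level is a single point on those geometries.

What does the climb cost at the geometry's own level? The computed answer is a barrier in electronic energy above the minimum at the reactant end of the path at B3LYP-D3(BJ)/def2-SVP in the gas phase that comes to 84.7 kcal/mol. And where does the product end of the path lie? The calculation finds a 36.8 kcal/mol reaction energy in electronic energy between the minima at the two ends of the path at B3LYP-D3(BJ)/def2-SVP in the gas phase.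

What does the dispersion term contribute? With it left out, the same step has a barrier in electronic energy above the minimum at the reactant end of the path at B3LYP/def2-SVP//B3LYP-D3(BJ)/def2-SVP in the gas phase that comes to 86.9 kcal/mol; at B3LYP-D3(BJ)/def2-SVP, in electronic energy, the D3(BJ) dispersion term lowers the barrier, counted from the minimum at the reactant end of the path, by 2.2 kcal/mol.

Now the two levels with the other basis set, one after another. Single points at the next of them yield a barrier in electronic energy above the minimum at the reactant end of the path at M06-2X/def2-TZVP//B3LYP-D3(BJ)/def2-SVP in the gas phase that comes to 85.5 kcal/mol, beside a 33.4 kcal/mol reaction energy in electronic energy between the minima at the two ends of the path at M06-2X/def2-TZVP//B3LYP-D3(BJ)/def2-SVP in the gas phase. As for the shift, set against B3LYP-D3(BJ)/def2-SVP, M06-2X/def2-TZVP//B3LYP-D3(BJ)/def2-SVP moves the barrier, counted from the minimum at the reactant end of the path, by 0.9 kcal/mol, which counts as about the same, both in electronic energy in the gas phase.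

The remaining level returns a barrier in electronic energy above the minimum at the reactant end of the path at ωB97M-V/def2-TZVP//B3LYP-D3(BJ)/def2-SVP in the gas phase that comes to 83.7 kcal/mol, beside a 31.8 kcal/mol reaction energy in electronic energy between the minima at the two ends of the path at ωB97M-V/def2-TZVP//B3LYP-D3(BJ)/def2-SVP in the gas phase. Here, set against B3LYP-D3(BJ)/def2-SVP, ωB97M-V/def2-TZVP//B3LYP-D3(BJ)/def2-SVP moves the barrier, counted from the minimum at the reactant end of the path, by 0.9 kcal/mol, which counts as about the same, both in electronic energy in the gas phase.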